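`[CoH:3]<-1(<-[CH:4](=[CH2:1]1)Cn1ncc2n(c1=O)cnc2)(<-[P:5](C)(C)c1ccccc1)(<-[C-]#[O+])<-[C-]#[O+]`

The organic partner is an allyl group on a ring nitrogen of a fused heterocycle, a six-membered ring with a carbonyl that shares an edge with a five-membered ring, and its alkene C4-C1 is held side-on by Co3. The step is `[CoH:3]<-1(<-[CH:4](=[CH2:1]1)Cn1ncc2n(c1=O)cnc2)(<-[P:5](C)(C)c1ccccc1)(<-[C-]#[O+])<-[C-]#[O+]>>[Co:3](<-[C-]#[O+])(<-[C-]#[O+])(<-[P:5](c1ccccc1)(C)C)[C@@H:4](Cn1c(=O)n2cncc2cn1)[CH3:1]`. The step is an insertion of an alkene into a cobalt-hydrogen bond that gives the branched alkyl. In the starting complex Co3 bears dimethylphenylphosphine and two carbon monoxide ligands. H3 sits on the same metal as a hydride. C1 is the terminal alkene carbon, and C4 carries the methylene group that leads to the ring. Behind the coordinates and energies stands a neural network potential named OrbMol v2; OrbMol v2 was fitted to ωB97M-V/def2-TZVPD, and a small network taught at this level on like steps corrected geometries and energies alike. Read from the drawing, the motion belongs to H3, C1 and Co3, while C4 stays on the metal throughout. C1-H3 forms, and Co3-H3 and Co3-C1 pass into an agostic contact. Though it is not drawn, at the end H3 and C1 are still held by Co3, an agostic contact. In the drawn end form C1 is a methyl carbon and C4 is the metal-bound carbon of the chain.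

Several matters stay open in the drawing. Which spin state does the complex carry? All three points were treated with paired spins, as a singlet. How are the ligands arranged around the cobalt? One arrangement of the ligands was computed. At the start P5 stands opposite H3 on Co3, and at the end it stands beside H3. How does the alkene lie relative to the hydride? At the start the alkene lies across the line from Co3 to H3, so its turn is part of the climb. Might another part of the molecule react instead? No other reactive group of the molecule was tried.

Now the shape at the three points. How far has the hydrogen travelled at the saddle point? C1-H3 moves from 1.66 Å in the transition state to 1.16 Å after the step. Co3-H3 is 1.46 Å before the step, 1.49 Å at the saddle point and 1.75 Å after the step. What becomes of the link between the metal and the terminal carbon? Co3-C1 runs from 2.06 Å through 2.11 Å at the saddle point to 2.21 Å. Does the alkene still look like an alkene at the transition state? C4-C1 comes to 1.40 Å at the transition state, against 1.39 Å before the step and 1.50 Å after the step. How does the metal hold the inner carbon? At the transition state Co3-C4 is 2.07 Å, after the step 1.95 Å. Does the phosphine take part in the motion? Co3-P5 measures 2.17 Å in the transition structure, against 2.22 Å before the step and 2.18 Å after the step. What angle does the hydrogen cross at the metal? The angle C4-Co3-H3 is 89° in the transition state.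

Last come the energies. Counting starts at the starting form, in gas-phase electronic energy. The path crosses a saddle point 8.9 kcal/mol above the start. The barrier comes from one starting conformer. The end lies 1.7 kcal/mol above the start. The end form then faces an activation barrier of 7.2 kcal/mol for the way back. The electronic energies hold no zero-point energy, while a hydrogen moves in this step. Which carbon ends on cobalt was set by the drawing and not found by the calculation.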